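Start with what is drawn. The reactant `CN[c:5]1o[n:2][c:8](C)[cH:9]1` is a five-membered ring holding an oxygen and the nitrogen N2 side by side. C5 carries the methylamino group and is bonded to the ring oxygen and to C9. C8 carries a methyl group and sits between N2 and C9, and C9 has only a hydrogen. The product `CN[C:5]12O[N:2]1[C:8](C)=[CH:9]2` keeps every one of these links and adds one across the ring: C5-N2 forms. This gives a three-membered ring made of C5, the oxygen and N2, sharing the C5-N2 edge with a four-membered ring made of C5, N2, C8 and C9. In the drawing, C5 ends with four single bonds, and the only double bond of the product lies between C8 and C9.

What would one expect from these drawings alone? A forecaster reasoned that the ring would give up its cyclic delocalization. It reasoned that the methylamino group would end up on a saturated carbon, so that its conjugation with the ring would be lost as well. The forecaster pictured a costly product with two small fused rings and a pyramidal bridgehead nitrogen. Weighing these costs, the forecaster expected the climb of a very unfavourable valence isomerization. The forecaster thought that the product would be much less stable than the reactant, so the transition state should look like the product, with the new bond largely made. The forecaster argued that a single forming bond with no second distinct event should give a path in one stage.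

Now to the path itself, with two conventions set down at the start. For the energies, the level is B3LYP-D3(BJ)/def2-SVP in the gas phase and the energies are given in electronic energy, unless something else is named; a barrier is counted from the minimum at the reactant end of the path. For the bonding, bond orders are Wiberg bond orders in the IAO basis.

The thing to watch throughout is the gap between C5 and N2 across the ring. Near the reactant end of the change, at 9% of the stretch of the path in which the bonds change the electronic energy at B3LYP-D3(BJ)/def2-SVP in the gas phase is 74.3 kcal/mol above the minimum at the reactant end of the path, with C5-N2 at 1.95 Å (bond order 0.19). The next question is where the top of the hill stands. The calculation gives a 78.7 kcal/mol barrier in electronic energy above the minimum at the reactant end of the path at B3LYP-D3(BJ)/def2-SVP in the gas phase. On the same geometries, the calculation gives a 74.7 kcal/mol barrier in electronic energy above the minimum at the reactant end of the path at ωB97M-V/def2-TZVP//B3LYP-D3(BJ)/def2-SVP in the gas phase. On the height of the hill: the blind forecast of 68.0 kcal/mol for the barrier in electronic energy above the minimum at the reactant end of the path at B3LYP-D3(BJ)/def2-SVP in the gas phase came out 10.7 kcal/mol too low.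

Where along the change does that top sit? By the calculation, the transition state lies at 44% of the stretch of the path in which the bonds change. As for the new bond, C5-N2 is half changed at 46% of that stretch. On the position of the saddle point: the blind forecast that the transition state would be late does not hold: judged by how far the bond changes have come, the transition state is central.

Past the top, look again at the same pair of atoms, now on the product side. There, at 80% of the stretch of the path in which the bonds change the electronic energy at B3LYP-D3(BJ)/def2-SVP in the gas phase is 75.5 kcal/mol above the minimum at the reactant end of the path, with C5-N2 at 1.60 Å (bond order 0.72).

What remains is whether the change happens in one go. On the shape of the path: the blind forecast that the path would run in one stage holds: along the path the bonds change in one stage.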